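Look with me at which groups sit on the reacting atoms in `CC[C:3](=O)[O:5]/[C:1](C)=[N:4]/C(C)(C)C>>CC[C:3](=O)[N:4](C(C)(C)C)[C:1](C)=[O:5]`. On the left, C3 is a carbonyl carbon that carries an ethyl group and is tied through O5 to C1. C1 carries a methyl group and a double bond to N4, and N4 carries a tert-butyl group. On the right, N4 holds three carbon groups: the tert-butyl group, C3 with its ethyl group, and C1, which keeps its methyl group and now has O5 as a carbonyl oxygen. What has to happen? You can read it straight off the drawing. The new bond N4-C3 forms, and O5-C3 breaks. C1-O5 rises to a double bond, and C1-N4 drops to a single bond. The step drawn here, read from left to right, is a Mumm rearrangement.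

Where does the calculation come in? The saddle point and the minima on both sides were optimised at B3LYP-D3(BJ)/def2-SVP. Every other level you meet today is a single point on those structures. Three questions are open. How high is the barrier at this one saddle point? How far does that number differ from level to level? And what does the reaction energy read at each level?

One convention before any number: unless something else is named, an energy here is an electronic energy at B3LYP-D3(BJ)/def2-SVP in the gas phase and a barrier is counted from the reactant at its lowest located minimum. Now the shifts, each counted from the geometry's own level. Begin with a swap of the basis set alone: going from B3LYP-D3(BJ)/def2-SVP to B3LYP-D3(BJ)/6-31G(d)//B3LYP-D3(BJ)/def2-SVP, in electronic energy in the gas phase, moves the barrier, counted from the reactant at its lowest located minimum, by 0.1 kcal/mol: the two values count as about the same. What happens when both parts of the level's name are swapped? Going from B3LYP-D3(BJ)/def2-SVP to M06-2X/6-311+G(d,p)//B3LYP-D3(BJ)/def2-SVP, in electronic energy in the gas phase, raises the barrier, counted from the reactant at its lowest located minimum, by 3.4 kcal/mol. Keep that first part and take another basis set: going from B3LYP-D3(BJ)/def2-SVP to M06-2X/def2-TZVP//B3LYP-D3(BJ)/def2-SVP, in electronic energy in the gas phase, raises the barrier, counted from the reactant at its lowest located minimum, by 4.1 kcal/mol. Now the basis set of the geometry's own level stays and the first part is swapped: going from B3LYP-D3(BJ)/def2-SVP to PBE0-D3(BJ)/def2-SVP//B3LYP-D3(BJ)/def2-SVP, in electronic energy in the gas phase, moves the barrier, counted from the reactant at its lowest located minimum, by 0.8 kcal/mol: the two values count as about the same. To close the round, both parts are swapped once again: going from B3LYP-D3(BJ)/def2-SVP to ωB97M-V/def2-TZVP//B3LYP-D3(BJ)/def2-SVP, in electronic energy in the gas phase, raises the barrier, counted from the reactant at its lowest located minimum, by 1.6 kcal/mol.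

With the shifts in hand, you can ask for the barriers themselves. In the order you have just walked through, with the geometry's own level at the head, level after level on the same structures (the saddle point and the minima on both sides, from B3LYP-D3(BJ)/def2-SVP), the barrier in electronic energy above the reactant at its lowest located minimum in the gas phase reads 16.0 kcal/mol at B3LYP-D3(BJ)/def2-SVP, 15.9 kcal/mol at B3LYP-D3(BJ)/6-31G(d), 19.4 kcal/mol at M06-2X/6-311+G(d,p), 20.1 kcal/mol at M06-2X/def2-TZVP, 15.2 kcal/mol at PBE0-D3(BJ)/def2-SVP and 17.6 kcal/mol at ωB97M-V/def2-TZVP.

Now the reaction energies, in the same order. At the geometry's own level, the calculation arrives at a reaction energy that comes to -10.6 kcal/mol in electronic energy between the reactant and the product, each at its lowest located minimum at B3LYP-D3(BJ)/def2-SVP in the gas phase. The swap of the basis set alone brings a reaction energy that comes to -9.0 kcal/mol in electronic energy between the reactant and the product, each at its lowest located minimum at B3LYP-D3(BJ)/6-31G(d)//B3LYP-D3(BJ)/def2-SVP in the gas phase. With both parts of the name swapped, you find a reaction energy that comes to -8.9 kcal/mol in electronic energy between the reactant and the product, each at its lowest located minimum at M06-2X/6-311+G(d,p)//B3LYP-D3(BJ)/def2-SVP in the gas phase. The next basis set brings a reaction energy that comes to -7.4 kcal/mol in electronic energy between the reactant and the product, each at its lowest located minimum at M06-2X/def2-TZVP//B3LYP-D3(BJ)/def2-SVP in the gas phase. Back on the basis set of the geometry's own level, you have a reaction energy that comes to -11.3 kcal/mol in electronic energy between the reactant and the product, each at its lowest located minimum at PBE0-D3(BJ)/def2-SVP//B3LYP-D3(BJ)/def2-SVP in the gas phase. The round closes on a reaction energy that comes to -8.0 kcal/mol in electronic energy between the reactant and the product, each at its lowest located minimum at ωB97M-V/def2-TZVP//B3LYP-D3(BJ)/def2-SVP in the gas phase.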